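How high is the barrier of this step, and which of the quoted numbers deserves that name?

Begin with what is drawn: `C=C/C=C/[c:3]1o[cH:1][cH:4][cH:8]1.c1coc(C[CH:2]=[O:9])n1>>C=C/C=C/[C@@:3]12O[C@@H:1]([CH:4]=[CH:8]1)[C@@H:2](Cc1ncco1)[O:9]2`. In `C=C/C=C/[c:3]1[cH:8][cH:4][cH:1]o1` a five-membered ring holds one oxygen. C3, next to that oxygen, carries the dienyl chain, and C1, on the oxygen's other side, carries a hydrogen. In `[O:9]=[CH:2]Cc1ncco1` C2 is the aldehyde carbon, doubly bonded to O9, and a methylene group links C2 to a second five-membered ring, which holds nitrogen and oxygen. Two bonds form: C1-C2 and C3-O9. C4-C8 rises to a double bond, while C1-C4, C8-C3 and C2-O9 each drop to a single bond.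

The step drawn here, read from left to right, is a hetero-Diels-Alder reaction of a diene with a heterodienophile.

From these structures one would expect a costly step. The forecaster reasoned that the ring would have to give up its aromatic stabilisation. It thought that a plain aliphatic aldehyde would bring no activation beyond the carbonyl itself. The forecaster judged the carbonyl pi bond a strong one to trade for a single carbon-oxygen bond. The forecaster expected the bonds gained and lost to roughly cancel, leaving the reaction close to thermoneutral and slightly uphill.

Now for the numbers. Energies are given in electronic energy at ωB97M-V/def2-TZVP//B3LYP-D3(BJ)/def2-SVP in the gas phase and a barrier is counted from the separated molecules, unless something else is named. The calculation places the saddle point at a 20.8 kcal/mol barrier in electronic energy above the separated molecules at ωB97M-V/def2-TZVP//B3LYP-D3(BJ)/def2-SVP in the gas phase. On the height of this climb, the blind forecast of 30.0 kcal/mol for the barrier in electronic energy above the separated molecules at ωB97M-V/def2-TZVP//B3LYP-D3(BJ)/def2-SVP in the gas phase proved 9.2 kcal/mol too high.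

Now walk through the kinds of energy, one at a time. The next entry is a 22.6 kcal/mol barrier in electronic energy with zero-point energy above the separated molecules at ωB97M-V/def2-TZVP//B3LYP-D3(BJ)/def2-SVP in the gas phase. Enthalpy gives a 21.8 kcal/mol barrier in enthalpy above the separated molecules at ωB97M-V/def2-TZVP//B3LYP-D3(BJ)/def2-SVP in the gas phase.

The free energy of activation is the gap in Gibbs energy between the transition state and the reactants, the quantity on which a rate depends. Here the step has a 36.0 kcal/mol barrier in free energy (harmonic, 1 atm) above the separated molecules at ωB97M-V/def2-TZVP//B3LYP-D3(BJ)/def2-SVP in the gas phase. A new treatment of the low modes gives a 37.2 kcal/mol barrier in free energy (low modes after Grimme, 1 atm) above the separated molecules at ωB97M-V/def2-TZVP//B3LYP-D3(BJ)/def2-SVP in the gas phase. The standard state comes next, with a 34.1 kcal/mol barrier in free energy (harmonic, 1 M) above the separated molecules at ωB97M-V/def2-TZVP//B3LYP-D3(BJ)/def2-SVP in the gas phase and a 35.3 kcal/mol barrier in free energy (low modes after Grimme, 1 M) above the separated molecules at ωB97M-V/def2-TZVP//B3LYP-D3(BJ)/def2-SVP in the gas phase.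

So far every count began at the separated molecules. The two partners can also sit in a complex, and that minimum at the reactant end of the path is a starting point of its own. From there the climb is a 25.8 kcal/mol barrier in electronic energy above the complex of the two partners at ωB97M-V/def2-TZVP//B3LYP-D3(BJ)/def2-SVP in the gas phase. The same zero in free energy gives a 29.4 kcal/mol barrier in free energy (harmonic, 1 atm) above the complex of the two partners at ωB97M-V/def2-TZVP//B3LYP-D3(BJ)/def2-SVP in the gas phase.

Finally, where does the step lead? The step has a reaction energy that comes to 2.4 kcal/mol in electronic energy between the separate, relaxed molecules of the two sides at ωB97M-V/def2-TZVP//B3LYP-D3(BJ)/def2-SVP in the gas phase. The blind forecast of 1.0 kcal/mol for the reaction energy in electronic energy between the separate, relaxed molecules of the two sides at ωB97M-V/def2-TZVP//B3LYP-D3(BJ)/def2-SVP in the gas phase proved 1.4 kcal/mol too low, which counts as a hit. The path has a reaction energy that comes to 7.6 kcal/mol in electronic energy between the minima at the two ends of the path at ωB97M-V/def2-TZVP//B3LYP-D3(BJ)/def2-SVP in the gas phase. The path also has a reaction energy that comes to 16.5 kcal/mol in electronic energy between the minima at the two ends of the path at B3LYP-D3(BJ)/def2-SVP in the gas phase.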